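Which bonds does this step make and break, and which molecules stand on each of its two sides? In `CCC(=O)C[CH2:5][C:1](C)(C)[S@@:9](C)=[O:4]>>CCC(=O)C[CH:5]=[C:1](C)C.C[S:9][OH:4]`, C1 carries two methyl groups and the sulfur S9 of a methylsulfinyl group, and the neighbouring carbon C5 is a methylene that carries H5. As drawn, from left to right, this step is a sulfoxide syn elimination. The reactant side holds one molecule, a ketone with an ethyl group on one side of its carbonyl; on the other side a methylene separates the carbonyl carbon from C5. The sulfur S9 is drawn with a defined configuration and bears a methyl group and the oxygen O4. The product side holds two molecules. One is an unsaturated ketone, in which C5 and C1 are the two alkene carbons and C5 carries one hydrogen. The other is methanesulfenic acid, in which S9 bears a methyl group and O4 is a hydroxyl oxygen with the former H5 on it. Two bonds break, H5-C5 and C1-S9, and C1 and S9 end in separate molecules. One new bond forms, H5-O4. C5-C1 rises to a double bond. The sulfur-oxygen bond, drawn double in the reactant, is drawn single in the product.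

Energies, geometries and harmonic frequencies alike come from B3LYP-D3(BJ)/def2-SVP, gas phase; each reaction energy is the difference between the separate, relaxed molecules of the two sides: what the product side has, less what the reactant side has; throughout this class one molecule becomes two. For this step the calculation gives a reaction energy of 13.1 kcal/mol in electronic energy and of 10.1 kcal/mol with zero-point energy: its correction is -3.0 kcal/mol. Every vibration keeps some energy even at absolute zero, its zero-point energy; where one molecule splits, some of its vibrations turn into translation and rotation of the two parts, which takes from the product side's zero-point energy. Whatever the class, over 8,144 computed steps in which one molecule becomes two, the largest with 24 non-hydrogen atoms, the corrections centre on a median of -3.8 kcal/mol, with four in five between -5.0 kcal/mol and -2.4 kcal/mol; so a step of no known class is estimated by its electronic reaction energy less 3.8 kcal/mol, with 1.4 kcal/mol as the margin. Set apart as this class, 93 counted steps show a median correction of -2.9 kcal/mol, with -3.2 kcal/mol to -2.5 kcal/mol for four in five; this step lies inside that range. On a further step of the class the estimate of the reaction energy with zero-point energy is its electronic reaction energy less 2.9 kcal/mol, give or take 0.4 kcal/mol (how far that range reaches from its median); the two margins come from how far the corrections scatter; the error of the level itself is in neither. On this step the coarser rule gives 9.3 kcal/mol against 10.1 kcal/mol computed: 0.8 kcal/mol apart, inside the coarser rule's margin of 1.4 kcal/mol. The class's rule, worked likewise: 13.1 kcal/mol less 2.9 kcal/mol gives 10.2 kcal/mol, 0.1 kcal/mol from the computed 10.1 kcal/mol, inside the class's margin of 0.4 kcal/mol; the nearer estimate is the class's.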